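Let us start with what is drawn on the board: four ketones, each with a ring of five carbons, namely the trimethylsilyl member `C[Si](C)(C)[C:2]1=[CH:1][CH2:7][C:4](=[O:8])[CH2:6]1`, the chloro member `[O:8]=[C:4]1[CH2:7][CH:1]=[C:2](Cl)[CH2:6]1`, the 3-pyridyl member `[O:8]=[C:4]1[CH2:7][CH:1]=[C:2](c2cccnc2)[CH2:6]1` and the fluoro member `[O:8]=[C:4]1[CH2:7][CH:1]=[C:2](F)[CH2:6]1`. In each of them the varied group sits on C2, which is double-bonded to C1 and joined to C6. C4 carries O8 and is bonded to C6 and C7. Written out for the trimethylsilyl member, the reaction is `C[Si](C)(C)[C:2]1=[CH:1][CH2:7][C:4](=[O:8])[CH2:6]1>>C[Si](C)(C)[C:2]([CH:1]=[CH2:7])=[CH2:6].[C-:4]#[O+:8]`. We see C7-C4 and C6-C4 break, and carbon monoxide leaves. C7-C1 rises to a double bond, C2-C6 rises to a double bond, C4-O8 rises to a triple bond, and C1-C2 drops to a single bond. The group stays on C2, now an internal carbon of the diene.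

What differs is the atom that ties the group to C2. Chloro and fluoro are single halogen atoms. The trimethylsilyl group binds through silicon, and the 3-pyridyl group binds through a ring carbon.

The forecaster pictured the carbons C7, C1, C2 and C6 sharing a delocalized pi system at the transition state. It reasoned that a group on C2 able to spread that delocalization should lower the barrier. The forecaster expected the 3-pyridyl group to be lowest because it would conjugate with the developing diene. Chlorine should come next, with lone pairs that could donate into the pi system. The forecaster judged that the trimethylsilyl group would interact only weakly and would neither help nor badly hurt. Fluorine should help least, as a poor stabilizer of delocalized radical character. The barrier should then rise in the order 3-pyridyl, chloro, trimethylsilyl, fluoro.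

Now we need energies, and what follows is electronic energy at ωB97M-V/def2-TZVP on geometries from B3LYP-D3(BJ)/def2-SVP in the gas phase wherever nothing else is named, with each barrier counted from the reactant at its lowest located minimum. As to the barriers of the four members, the blind forecast that the barriers would rise in the order the 3-pyridyl member, the chloro member, the trimethylsilyl member and the fluoro member stays open: the calculation does not settle it: in rising order of the barrier in electronic energy above the reactant at its lowest located minimum at ωB97M-V/def2-TZVP//B3LYP-D3(BJ)/def2-SVP in the gas phase: the fluoro member, 55.3 kcal/mol, and the chloro member, 55.8 kcal/mol, and the trimethylsilyl member, 56.0 kcal/mol, and the 3-pyridyl member, 56.3 kcal/mol, about the same. Across them the calculation finds a range of 1.1 kcal/mol between the lowest and the highest value of the barrier in electronic energy above the reactant at its lowest located minimum at ωB97M-V/def2-TZVP//B3LYP-D3(BJ)/def2-SVP in the gas phase in the series. At this level the fluoro member comes out lowest and the pyridyl member highest, the reverse of the forecast, though the range is too small to settle the order. We can put beside that a range of 2.0 kcal/mol between the lowest and the highest value of the barrier in electronic energy above the reactant at its lowest located minimum at B3LYP-D3(BJ)/def2-SVP in the gas phase in the series.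

What else varies from member to member? Let us take the reaction energy. In the calculation, in rising order of the reaction energy in electronic energy between the separate, relaxed molecules of the two sides at ωB97M-V/def2-TZVP//B3LYP-D3(BJ)/def2-SVP in the gas phase: the fluoro member, 21.9 kcal/mol; the chloro member, 24.0 kcal/mol; the 3-pyridyl member, 26.1 kcal/mol, and the trimethylsilyl member, 26.7 kcal/mol, about the same.

Next we go to the transition state and the distance from C4 to C6. In rising order of the length of C6-C4 at the transition state: the 3-pyridyl member, 2.08 Å, and the trimethylsilyl member, 2.08 Å, about the same; the chloro member, 2.12 Å; the fluoro member, 2.16 Å. Each member has its own pair of distances. C7-C4 at the transition state of the trimethylsilyl member, 2.16 Å, is longer than C6-C4, 2.08 Å, and C6-C4 at the transition state of the 3-pyridyl member, 2.08 Å, is shorter than C7-C4, 2.17 Å. C7-C4 at the transition state of the chloro member, 2.13 Å, and C6-C4, 2.12 Å, are about the same, while C6-C4 at the transition state of the fluoro member, 2.16 Å, is longer than C7-C4, 2.08 Å.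

How evenly do the two bonds go? For that we turn to bond orders, and the bond orders are of Wiberg's kind, in the IAO basis, at B3LYP-D3(BJ)/def2-SVP. C7-C4 and C6-C4 are about equally far along at the transition state of the trimethylsilyl member, and C7-C4 and C6-C4 are about equally far along at the transition state of the chloro member. Likewise, at the transition state of the fluoro member, C6-C4 and C7-C4 are about equally far along. The computed structures give a synchronicity of 0.96 at the transition state of the trimethylsilyl member and a synchronicity of 0.99 at the transition state of the chloro member. Beside these we write a synchronicity of 0.95 at the transition state of the 3-pyridyl member and a synchronicity of 0.97 at the transition state of the fluoro member.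

How far has the breaking gone? On average the two breaking bonds stand at 58% of their change in bond order at the transition state of the trimethylsilyl member, and on average the two breaking bonds stand at 58% of their change in bond order at the transition state of the 3-pyridyl member. On average the two breaking bonds stand at 57% of their change in bond order at the transition state of the chloro member, and on average the two breaking bonds stand at 57% of their change in bond order at the transition state of the fluoro member. As for the place on the path, the transition state is central in all four members.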